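Notes to self on this cycloaddition. Read the groups off the drawings before anything else. `Br[C:7]#[N+:9][O-:4]` is a three-atom chain: bromine sits on C7, N9 in the middle carries a formal plus, and O4 at the far end carries a formal minus. `CO/[CH:5]=[CH:8]\C` is an alkene with one group on each carbon: C5 bears the methoxy group and C8 bears the methyl group, and each also keeps one hydrogen.

The chain has two ends and the alkene has two carbons, so there are two ways to join them. Each way closes a ring of five atoms, built from C7, N9, O4, C5 and C8. The methoxy-bearing carbon at carbon path is `Br[C:7]#[N+:9][O-:4].CO/[CH:5]=[CH:8]\C>>CO[C@@H:5]1[C:7](Br)=[N:9][O:4][C@@H:8]1C`: C7-C5 and O4-C8 form. The methoxy-bearing carbon at oxygen path is `Br[C:7]#[N+:9][O-:4].CO/[CH:5]=[CH:8]\C>>CO[C@@H:5]1[O:4][N:9]=[C:7](Br)[C@@H:8]1C`: C7-C8 and O4-C5 form. On either path C5-C8 drops to a single bond, and C7-N9 is drawn triple at the start and double in the products. Now compare the two rings. In `CO[C@@H]1C(Br)=NO[C@@H]1C` the methoxy carbon is bonded to the ring carbon holding bromine. In `CO[C@@H]1ON=C(Br)[C@@H]1C` that same carbon is bonded to the ring oxygen, so it carries two oxygens.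

The forecaster reasoned that the methoxy oxygen would push density onto C8. It reasoned that C7 would be the electron-hungry end of the chain and would bond to C8. It argued that O4 would then bond to C5 and that the methoxy group would ease positive character developing there. It judged that the other orientation would be mismatched at both ends. The forecaster expected that the methoxy-bearing carbon at oxygen path would have the lower barrier, and it also guessed the size of the gap between the two.

The level is ωB97M-V/def2-TZVP//B3LYP-D3(BJ)/def2-SVP in the gas phase and the energies are given in electronic energy, unless something else is named; a barrier is counted from the separated molecules. As to the ordering of the two paths, the blind forecast that the methoxy-bearing carbon at oxygen path would have the lower barrier holds: the barrier in electronic energy above the separated molecules at ωB97M-V/def2-TZVP//B3LYP-D3(BJ)/def2-SVP in the gas phase on the methoxy-bearing carbon at carbon path, 13.5 kcal/mol, is higher than that on the methoxy-bearing carbon at oxygen path, 8.0 kcal/mol. The blind forecast of 3.5 kcal/mol for the gap by which the methoxy-bearing carbon at oxygen path would lie below the other, both barriers taken in electronic energy above the separated molecules at ωB97M-V/def2-TZVP//B3LYP-D3(BJ)/def2-SVP in the gas phase, came out 2.0 kcal/mol too small, which counts as a hit. Put as one number, the barrier in electronic energy above the separated molecules at ωB97M-V/def2-TZVP//B3LYP-D3(BJ)/def2-SVP in the gas phase of the methoxy-bearing carbon at oxygen path lies 5.5 kcal/mol below that of the methoxy-bearing carbon at carbon path. Bottom line: the methoxy-bearing carbon at oxygen path is favoured over the methoxy-bearing carbon at carbon path, of the paths computed. A second look at the same pair of barriers: the barrier in electronic energy above the separated molecules at B3LYP-D3(BJ)/def2-SVP in the gas phase on the methoxy-bearing carbon at oxygen path, 2.0 kcal/mol, is lower than that on the methoxy-bearing carbon at carbon path, 7.5 kcal/mol. On the product side, the reaction energy in electronic energy between the separate, relaxed molecules of the two sides at ωB97M-V/def2-TZVP//B3LYP-D3(BJ)/def2-SVP in the gas phase on the methoxy-bearing carbon at carbon path, -55.7 kcal/mol, is higher than that on the methoxy-bearing carbon at oxygen path, -63.7 kcal/mol.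

What do the two transition states look like? The charges are IAO charges and the bond orders are of Wiberg's kind, in the IAO basis, at B3LYP-D3(BJ)/def2-SVP. The transition state is early in both paths. Take the new bonds path by path. C7-C5 has covered 25% of the way to its product bond order at the transition state of the methoxy-bearing carbon at carbon path, and O4-C8 has covered 23% of the way to its product bond order. Across the fork, C7-C8 has covered 24% of the way to its product bond order at the transition state of the methoxy-bearing carbon at oxygen path, and O4-C5 has covered 14% of the way to its product bond order.

Then the charges on the reacting atoms. The alkene carbons come up with C5 with a charge of 0.05 e at the transition state of the methoxy-bearing carbon at carbon path and C8 with a charge of -0.12 e. Across the fork stand C5 with a charge of 0.08 e at the transition state of the methoxy-bearing carbon at oxygen path and C8 with a charge of -0.18 e. At the bromine-bearing carbon, the charge on C7 at the transition state of the methoxy-bearing carbon at oxygen path, -0.13 e, is more positive than that at the transition state of the methoxy-bearing carbon at carbon path, -0.17 e. At the oxygen end of the chain, the charge on O4 at the transition state of the methoxy-bearing carbon at carbon path, -0.29 e, is more positive than that at the transition state of the methoxy-bearing carbon at oxygen path, -0.36 e.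

How does the charge on O4 at the transition state go with the barrier?

In this pair the lower barrier in electronic energy above the separated molecules at ωB97M-V/def2-TZVP//B3LYP-D3(BJ)/def2-SVP in the gas phase goes with the more negative charge on O4 at the transition state.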